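How far along its path does the saddle point of this ring opening lie, and where does the step stand among others of its class?

At the reactant end of the path, before any bond has started to change, the molecule is `COc1ccc([C:5]2=[CH:6][C:9](=O)[C@@H:4]2F)cc1`. Its core is a four-membered ring made of carbon atoms alone, with one double bond and one carbonyl group in the ring. The reaction as drawn is `COc1ccc([C:5]2=[CH:6][C:9](=O)[C@@H:4]2F)cc1>>COc1ccc(/[C:5]([CH:6]=[C:9]=O)=[CH:4]\F)cc1`. The step drawn here, read from left to right, is an electrocyclic ring opening of a cyclobutenone to a vinylketene.

Take the reactant atom by atom. C5 and C6 are joined by the ring double bond. C6 carries one hydrogen and is bonded to the carbonyl carbon C9. C9 carries the carbonyl oxygen and is bonded to C4, the saturated ring atom. C4 is bonded to C5, which completes the ring.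

The groups on these atoms are few. C4 is a stereocentre and bears a fluorine atom and a hydrogen atom. C5 bears the aryl group, a phenyl ring with a methoxy group para to the point of attachment. The fluorine therefore stands on one end of the breaking bond, the carbonyl oxygen stands on the neighbouring atom at the other end, and the aryl group stands on the ring atom next to C4.

Now the bonds. C9-C4 breaks, and it is the one bond that breaks; none forms between atoms that were apart. The other three bonds change in order alone. C9-C6 rises to a double bond, so C9 becomes the central carbon of the ketene, doubly bonded to C6 and to the oxygen. C5-C4 rises to a double bond, so C4 changes from a stereocentre to an alkene carbon that still bears its fluorine and its hydrogen. C6-C5 drops to a single bond, and this bond links the new alkene to the ketene in the open chain of the product, `COc1ccc(/[C:5]([CH:6]=[C:9]=O)=[CH:4]\F)cc1`. The aryl group stays on C5, and the methoxy group and the carbon-fluorine bond are drawn alike on both sides. The only ring left in the product is the aryl ring.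

How far a bond has come means the share that it has made of its change in Wiberg bond order between the path's two ends; energies are electronic, at B3LYP-D3(BJ)/def2-SVP, in the gas phase, counted from the minimum at the reactant end of the path. 22.6 kcal/mol is the barrier, +2.4 kcal/mol the reaction energy. The saddle point in numbers: C9-C4 2.11 Å (bond order 0.40). There the breaking bond has come 58% of its way; in its class, 632 steps computed alike, the median is 59% and eight of ten lie between 56% and 63%: this step lies inside that span. Cut in two at their median reaction energy, -1.5 kcal/mol, these steps part so: the half with the lower reaction energies has its saddle points at a median of 58%, the other half at 60%: in this class the bonds have come less far at the saddle points of the steps with the lower reaction energies; this step is of the half with the higher reaction energies. Its class beside two others computed alike, in the order of their median reaction energies; each gives that median and the median of how far the bonds have come at the saddle points: 274 steps of the kind a retro-Diels-Alder loss of dinitrogen from a 3,6-dihydropyridazine to a diene: -31.5 kcal/mol, 38%; 195 steps of the kind a rearrangement of an isocyanide to a nitrile: -19.3 kcal/mol, 61%; this step's own class, 632 steps: -1.5 kcal/mol, 59%. Within 4 points of the median of this step's class: there lie eight of ten or more of its steps, and so much a next step of the class has to allow for; less far the lower that next step's reaction energy.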